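`[Au+:1]<-1(<-[C:2](C)#[C:4]1c1c2c([nH]nc2)c2c(c1[NH2:5])[nH]c(c2-c1ccccc1)CC)<-[P:3](C1CCCCC1)(C1CCCCC1)C1CCCCC1`

My organic partner is an aryl alkyne with a methyl on C2, and it sits side-on on Au1 through C2 and C4. Here is the step. `[Au+:1]<-1(<-[C:2](C)#[C:4]1c1c2c([nH]nc2)c2c(c1[NH2:5])[nH]c(c2-c1ccccc1)CC)<-[P:3](C1CCCCC1)(C1CCCCC1)C1CCCCC1>>[Au:1]([C:4]1c2c([NH2+:5][C:2]=1C)c1[nH]c(c(c1c1[nH]ncc21)-c1ccccc1)CC)<-[P:3](C1CCCCC1)(C1CCCCC1)C1CCCCC1`. At the start Au1 carries tricyclohexylphosphine. The aryl core hangs on C4, and the amino nitrogen N5 sits on the ring carbon next to the one that holds C4. By the drawing, C2-N5 forms while Au1-C2 breaks. What happens here is the closure of a five-membered ring by a neighbouring heteroatom on a gold-bound alkyne. The new ring holds N5, C2, C4 and the aryl carbons between them. A neural network potential named OrbMol v2 gave both energies and geometries. The system holds one positive charge overall, and no counterion was included.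

The forecaster had the drawing, the kind of step, the method and a note on the starting form, but no number. The forecaster judged that the bulky, strongly donating phosphine made the cationic gold fragment a good but not extreme alkyne activator, and it expected the metal to slip toward C4 in the saddle region. It reasoned that the fused aryl core crowded C4, while C2 carried only a methyl and lay open to attack. It judged N5 a fair nucleophile on an electron-rich ring system, although the ring partly shares its lone pair. It weighed the cost of bending the linear alkyne against the rigid ortho placement that holds N5 near C2, and it expected a moderate barrier. It reasoned that the new C2-N5 bond, the strong gold bond at C4 and the new ring, which it mistook for aromatic although N5 has no lone pair left to share, would outweigh the charge localised on an ammonium-like nitrogen and the lost side-on hold, and it predicted a mildly exothermic step. It expected a fairly early to central saddle, and it took the Au1-C2 distance from simple geometry with gold slipped onto C4.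

Now I turn to the calculation. OrbMol v2 imitates ωB97M-V/def2-TZVPD, and a small network taught at that level on similar steps corrected the electronic energies. Zero-point energy is left out of the electronic energies. Barriers are counted from the first minimum, in gas-phase electronic energy, unless said otherwise. I find a saddle point 20.6 kcal/mol above the start in electronic energy. The barrier is that of one initial conformer. For the barrier in electronic energy the guess stood at 15.0 kcal/mol, 5.6 kcal/mol too low. I get 21.1 kcal/mol as the free energy of activation at 298 K and one atmosphere (Grimme's treatment of low modes). Thermal terms were taken from the uncorrected potential. The second minimum sits 3.1 kcal/mol above the first in electronic energy. In free energy at 298 K, the end minus the start is 7.0 kcal/mol. For end minus start in electronic energy the forecast was -5.0 kcal/mol, 8.1 kcal/mol too low.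

I check the ring closure first. At the transition state C2-N5 is 2.27 Å, in the second minimum 1.52 Å. The guess for C2-N5 at the saddle point, 1.98 Å, was 0.29 Å too short. Then I follow the gold. Au1-C2 goes from 2.32 Å through 2.76 Å in the transition state to 3.07 Å. On Au1-C2 in the transition state the forecaster gave 2.70 Å, which is 0.06 Å too short. Au1-C4 is 2.31 Å in the first minimum, 2.11 Å at the saddle and 2.07 Å in the second minimum. C4-C2 is 1.23 Å in the first minimum, 1.26 Å in the transition state and 1.33 Å in the second minimum. At the saddle point the angle Au1-C4-C2 comes to 107°; it is 75° in the first minimum and 128° in the second minimum. Last, I look at the phosphine. At the transition state the angle P3-Au1-C4 is 173°, in the second minimum 176°. In the first minimum Au1-P3 is 2.30 Å, at the saddle point 2.30 Å, in the second minimum 2.32 Å. Only this one step of the cycle was calculated.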